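`CC(C)[C:2]#[N+:9][C-:5](C)[CH:4]=[C:7](C)[CH3:6]>>CC(C)/[CH:2]=[N:9]/[C:5](C)=[CH:4]\[C:7](C)=[CH2:6]`

`C[C:7]([CH3:6])=[CH:4][C-:5](C)[N+:9]#[C:2]c1cc(F)cc(F)c1>>C[C:7](=[CH2:6])/[CH:4]=[C:5](C)\[N:9]=[CH:2]\c1cc(F)cc(F)c1`

Taken from left to right as drawn, each of the two reactions is a [1,6] shift of hydrogen from a methyl group, cis to the dipole on the far carbon of the vinyl group, to the nitrile carbon of a C-vinyl nitrile ylide, giving a 2-azatriene.

The single change between the two structures: C2 carries an isopropyl group in the isopropyl member and a 3,5-difluorophenyl group in the 3,5-difluorophenyl member.

Left-hand side: the nitrile ylide. C2 is triple-bonded to N9, N9 has the formal plus charge, and C5 has the formal minus charge and a methyl group. C5 is joined to C4, C4 is double-bonded to C7, and C7 holds a methyl group and the methyl carbon C6, which bears H6.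

Right-hand side: the azatriene, with no formal charges and three double bonds along the six-atom chain from C2 to C6.

Bond changes: H6-C2 forms and H6-C6 breaks. C6-C7 rises to a double bond, which makes C6 a methylene end. C4-C5 rises to a double bond. C7-C4 drops to a single bond. The triple bond between C2 and N9 on the left-hand side is a double bond on the right-hand side.

The changed group sits directly on C2 on both sides, so it is on an atom whose bonds change. Its neighbour at C2 on the left-hand side is N9; on the right-hand side C2 bears N9 and the former H6. C6 stands at the opposite end of the chain.

Two reaction energies within 1.0 kcal/mol of each other are too close to call; otherwise the more negative one is named as the lower; the structures of reactants and products were optimised once, at B3LYP-D3(BJ)/def2-SVP, and both levels use them; what is compared throughout is the electronic reaction energy in the gas phase; either member's reaction energy is a difference between the reactant and the product, each at its lowest located minimum: right-hand side less left-hand side.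

For the reaction energy at M06-2X/def2-TZVP the calculation returns -25.2 kcal/mol for the isopropyl member and -27.1 kcal/mol for the 3,5-difluorophenyl member, so that the 3,5-difluorophenyl member lies 1.9 kcal/mol lower.

Taken at ωB97M-V/def2-TZVP, the reaction energy is -26.0 kcal/mol in the isopropyl member's case and -27.0 kcal/mol in the 3,5-difluorophenyl member's: a difference of 1.0 kcal/mol, too close to call.

Run the 3,5-difluorophenyl member's reaction forwards and the isopropyl member's backwards, on paper: the energy of that exchange is the 3,5-difluorophenyl member's reaction energy less the isopropyl member's.

On going from M06-2X/def2-TZVP to ωB97M-V/def2-TZVP the reaction energy of the isopropyl member shifts by -0.8 kcal/mol, the one of the 3,5-difluorophenyl member by +0.1 kcal/mol; that takes the difference from -1.9 kcal/mol to -1.0 kcal/mol: a change of 0.9 kcal/mol.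

Within the class (123 counted pairs from 113 reactions), a reaction energy shifts by 1.0 kcal/mol in the median, a difference by 0.4 kcal/mol (sizes only); eight in ten differences change by 0.6 kcal/mol at most; for the 85 pairs that can be ranked at M06-2X/def2-TZVP, the ranking at ωB97M-V/def2-TZVP is the same in 70, reversed in none and too close to call in 15; this pair was itself counted for the class.

In the case of one more pair from this class, carry the difference at M06-2X/def2-TZVP over unchanged; eight times out of ten the difference at ωB97M-V/def2-TZVP lies within 0.6 kcal/mol of that; in 70 of the 85 ranked pairs the lower member stays the same; a difference changes by 0.4 kcal/mol in the median, a reaction energy on its own shifts by 1.0 kcal/mol: at least twice as much; agreement between the two settings is counted; the accuracy of either level is a separate matter.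

For this pair the rule is off by 0.9 kcal/mol, a miss outside the 0.6 kcal/mol that covers eight pairs in ten; the 3,5-difluorophenyl member lies lower at M06-2X/def2-TZVP, while at ωB97M-V/def2-TZVP no lower member can be named.

How often such an estimate holds was counted on some computed cases of the class; for further cases it may hold less often.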